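`C[C:4]#[N+:6][N-:8]/[C:5](C)=[N:9]/C(F)(F)F`

A methyl group sits on C4, a second methyl group on C5, and a trifluoromethyl group on N9. The step as drawn, with these labels, is `C[C:4]#[N+:6][N-:8]/[C:5](C)=[N:9]/C(F)(F)F>>C[c:4]1[n:6][n:8][c:5](C)[n:9]1C(F)(F)F`. As drawn, from left to right, this step is a ring closure of an N-imidoyl nitrile imine to a 4H-1,2,4-triazole.

What is each molecule? The reactant is an open chain of five atoms in the order C4, N6, N8, C5, N9, and it carries two formal charges, plus on N6 and minus on N8. C4 and N6 share a triple bond, C5 and N9 a double bond. The product is a five-membered ring of two carbons and three nitrogens, and it carries no formal charges.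

Which bonds are new, and which are gone? One bond is new: C4-N9 forms and joins the two ends of the chain into the ring. No pair of bonded atoms comes apart.

What becomes of the multiple bonds? In a Kekulé drawing of the ring, C4-N6 is a double bond in place of the triple bond. N8-C5, single in the reactant, rises to a double bond. C5-N9 drops to a single bond. N9 now bears three single bonds, to C4, to C5 and to the carbon of the trifluoromethyl group.

The comparison is of electronic energies in the gas phase; a reaction energy is the difference between the reactant and the product, each at its lowest located minimum; one set of geometries, optimised at B3LYP-D3(BJ)/def2-SVP, serves both levels. For this step the calculation gives a reaction energy of -42.6 kcal/mol at B3LYP-D3(BJ)/def2-SVP and of -39.7 kcal/mol at B3LYP-D3(BJ)/def2-TZVP, a shift of +2.9 kcal/mol. Over 33 counted steps of this class, the median shift is +1.2 kcal/mol and eight of ten fall between +1.0 kcal/mol and +2.2 kcal/mol; among those counted, this step lies over that span. For a further step in this class, add 1.2 kcal/mol to its reaction energy at B3LYP-D3(BJ)/def2-SVP to estimate the one at B3LYP-D3(BJ)/def2-TZVP, usually to within 1.0 kcal/mol, that span's farthest reach from its median; that margin is on the change of level alone. This step by the rule: -42.6 kcal/mol plus 1.2 kcal/mol comes to -41.4 kcal/mol, where B3LYP-D3(BJ)/def2-TZVP gives -39.7 kcal/mol; the difference, 1.7 kcal/mol, is outside the margin.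

How often such an estimate holds was counted on some computed cases of the class; for further cases it may hold less often.

With the geometries unchanged, a better level, ωB97M-V/def2-TZVP, gives this step a reaction energy of -48.0 kcal/mol.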